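Start with the ring of atoms in which the bonds change: at the saddle point of `C[NH:1][CH:6](C)[CH:5]=[O:8].C[OH:9]>>C[O:9][CH:6](C)[CH:5]([OH:8])[NH:1]C`, six reacting atoms make it up, N1, C5, O8, H9, O9 and C6. What can you read off the structures? On the left, N1 sits on C6, C5 carries the double bond to O8, and H9 sits on O9 of the second molecule. On the right, N1 sits on C5, O9 sits on C6, and the former H9 sits on O8. So three bonds form: C5-N1, O8-H9 and C6-O9. Two bonds break: O9-H9 and C6-N1. And C5-O8 drops to a single bond.

Where does the geometry come from? The saddle point and the minima on both sides were optimised at B3LYP-D3(BJ)/def2-SVP; M06-2X/def2-TZVP and ωB97M-V/def2-TZVP are single points on those geometries. That leaves two open questions for you. How high is the barrier? And how far does that number differ from level to level?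

Keep one thing in mind from here on: energies are given in electronic energy at B3LYP-D3(BJ)/def2-SVP in the gas phase, unless something else is named, and a barrier is counted from the separated molecules. For the geometry's own level, the calculation finds a barrier of 41.9 kcal/mol in electronic energy above the separated molecules at B3LYP-D3(BJ)/def2-SVP in the gas phase.

What do the single points say? The first of them brings a barrier of 48.7 kcal/mol in electronic energy above the separated molecules at M06-2X/def2-TZVP//B3LYP-D3(BJ)/def2-SVP in the gas phase. The second brings a barrier of 47.7 kcal/mol in electronic energy above the separated molecules at ωB97M-V/def2-TZVP//B3LYP-D3(BJ)/def2-SVP in the gas phase.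

And the shifts against the geometry's own level? Take them in the same order. In electronic energy in the gas phase, the change from B3LYP-D3(BJ)/def2-SVP to M06-2X/def2-TZVP//B3LYP-D3(BJ)/def2-SVP raises the barrier, counted from the separated molecules, by 6.8 kcal/mol. For the second single point, in electronic energy in the gas phase, the change from B3LYP-D3(BJ)/def2-SVP to ωB97M-V/def2-TZVP//B3LYP-D3(BJ)/def2-SVP raises the barrier, counted from the separated molecules, by 5.9 kcal/mol.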